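At the reactant end of the path no bond has changed yet, and all that can be trusted there is the drawing: `[CH:9]#[N+:4][CH2-:5].Clc1cccc([C:7]#[CH:8])c1>>Clc1cccc([C:7]2=[CH:8][CH2:5][N:4]=[CH:9]2)c1`.

As drawn, from left to right, this step is a 1,3-dipolar cycloaddition of a nitrile ylide to an alkyne.

Check the left side atom by atom. In `[CH:9]#[N+:4][CH2-:5]`, C9 carries one hydrogen and is triply bonded to N4. N4 bears the formal positive charge, and C5, a methylene end, bears the formal negative charge. In `[CH:8]#[C:7]c1cccc(Cl)c1`, the triple bond is C7-C8: C7 carries the chlorophenyl ring and C8 carries the terminal hydrogen.

Now the right side. The drawn product holds a ring of five atoms. Its members are C7, C8, C5, N4 and C9. Two bonds form, C9-C7 and C5-C8, and each joins one end of the chain C9, N4, C5 to one alkyne carbon. C7-C8 is drawn triple on the left and double on the right. N4 is drawn with a double bond to C9 and a single bond to C5. C7 still carries the chlorophenyl ring, C8 keeps its hydrogen, C5 keeps two hydrogens and C9 keeps one.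

A drawing holds atoms and bonds, and a sceptic asks for numbers with their terms stated. For the energies, barriers are counted from the complex of the two partners; unless something else is named they are given in electronic energy, in the gas phase, at B3LYP-D3(BJ)/def2-SVP. As for the bonds, by bond order is meant the Wiberg bond order in the IAO basis, by charge the IAO charge.

How far apart do C9 and C7 stand on the climb, how far C5 and C8, and at what energy? At 25% of the stretch of the path in which the bonds change the electronic energy at B3LYP-D3(BJ)/def2-SVP in the gas phase is 11.9 kcal/mol above the complex of the two partners, with C9-C7 at 2.54 Å (bond order 0.16), C5-C8 at 2.40 Å (0.23).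

Where does the transition state lie? The transition state comes at 26% of the stretch of the path in which the bonds change.

How high is the barrier? The calculation finds a barrier in electronic energy above the complex of the two partners at B3LYP-D3(BJ)/def2-SVP in the gas phase that comes to 11.9 kcal/mol. Beside it stands a barrier in electronic energy above the complex of the two partners at ωB97M-V/def2-TZVP//B3LYP-D3(BJ)/def2-SVP in the gas phase that comes to 12.3 kcal/mol.

How far have the bond changes come at the transition state? Judged by how far the bond changes have come at the transition state, 20% on average (under 40% early, over 60% late), the transition state is early; the per cent of the stretch says where it lies on the way, which is another measure. Along the path the bonds change in one stage.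

And past the saddle point, what lengths and bond orders do C9-C7 and C5-C8 show? At 98% of the stretch of the path in which the bonds change the electronic energy at B3LYP-D3(BJ)/def2-SVP in the gas phase is 71.2 kcal/mol below the complex of the two partners, with C9-C7 at 1.63 Å (bond order 0.98), C5-C8 at 1.57 Å (1.00).

At 98% of that stretch the path is not yet at its end: the energy there lies 15.5 kcal/mol above the minimum at the product end of the path. The calculation gives a reaction energy in electronic energy between the minima at the two ends of the path at B3LYP-D3(BJ)/def2-SVP in the gas phase that comes to -86.7 kcal/mol.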